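`Fc1cc(F)cc([C:5]2=[CH:9][CH:4]=[CH:2]C[CH2:8]2)c1`

Substituents, straight off the drawing: the ring carries one, an aryl group on C5. That aryl group is a phenyl ring with two fluorines, both meta to the carbon that joins it to C5, while the two ortho positions and the para position hold plain hydrogens. In the reactant, C9, C4 and C2 each bear one hydrogen and nothing else. C8 is a methylene, carrying H8 and one further hydrogen, and it is bonded to C5. On the page the step is `Fc1cc(F)cc([C:5]2=[CH:9][CH:4]=[CH:2]C[CH2:8]2)c1>>Fc1cc(F)cc([C:5]2=[CH:8]C[CH2:2][CH:4]=[CH:9]2)c1`. As drawn, from left to right, this step is a [1,5]-sigmatropic hydrogen shift.

Both molecules are built on one six-membered carbon ring, a cyclohexadiene. On the left the double bonds are C5-C9 and C4-C2, linked by the single bond C9-C4, and the aryl group stands on an end carbon of the diene. The ring closes through one unlabelled methylene, which joins C8 to C2. On the right the double bonds are C8-C5 and C9-C4, linked by the single bond C5-C9, and the aryl group now stands on an inner carbon of the diene. C2 has become the methylene, holding the former H8 and its original hydrogen, and C8 keeps one hydrogen.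

Now the bonds. One bond forms, H8-C2, and one breaks, H8-C8. C8-C5 rises to a double bond, and C9-C4 rises to a double bond. C5-C9 drops to a single bond, and C4-C2 drops to a single bond. Walking the chain C8, C5, C9, C4, C2, with C8 as atom one, C2 is atom five: the hydrogen leaves one end of the chain and arrives at the other, and the four links between those ends go up, down, up, down in drawn order. The carbon skeleton stays as it is, since no carbon-carbon bond forms or breaks. The unlabelled methylene carries two hydrogens on both sides, and its two ring bonds are single in both drawings. C5 holds no hydrogen on either side, and its bond to the aryl group is drawn the same in both molecules.

Counted from the minimum at the reactant end of the path, the energies are electronic, at B3LYP-D3(BJ)/def2-SVP in the gas phase; how far a bond has come is measured by the share made of its change in Wiberg bond order from end to end of the path. This step's barrier is 44.6 kcal/mol and its reaction energy +1.9 kcal/mol. The saddle point has H8-C2 at 1.51 Å (bond order 0.44) and H8-C8 at 1.53 Å (bond order 0.43). On the mean the two forming and breaking bonds have come 50% of their way at the saddle point; the 508 steps of its class computed alike show a median of 49%, eight of ten between 47% and 51%: this step lies at the upper edge of that span, within a point of its end. Cut in two at their median reaction energy, -3.4 kcal/mol, these steps stand so: the half with the lower reaction energies has its saddle points at a median of 49%, the other half at 50%: within a point of each other: in this class the two halves do not part; this step is of the half with the higher reaction energies. The 87 classes computed alike, cut in three by their median reaction energies: in the most downhill third (-107.9 kcal/mol to -31.5 kcal/mol) the classes' saddle points lie at a median of 27%, in the middle third at 39%, in the third at the uphill end (-9.5 kcal/mol to +39.7 kcal/mol) at 51%; this step's class, at -3.4 kcal/mol, is of the last third; for related steps textbooks know this direction, the more downhill the earlier the saddle point, as the Hammond postulate. On a next step of this step's class allow for 2 points to either side of the class's median: eight of ten or more of its steps lie within that.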